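In `Cl[C:8]#[N+:3][O-:5].CSC1=CC(=O)[CH:9]=[CH:2]C1=O>>CSC1=CC(=O)[C@@H:9]2[C:8](Cl)=[N:3][O:5][C@@H:2]2C1=O`, how high is the barrier and what does the transition state look like?

Seeing these structures, the forecaster thought that the double bond between C2 and C9 would be strongly electron-poor, with a carbonyl group beside each of those carbons. It reasoned that this bond would make an excellent target for the other molecule.

Before we follow that thought further, let us read the drawing together. As drawn, from left to right, this step is a 1,3-dipolar cycloaddition of a nitrile oxide to an alkene. Partner A is `[O-:5][N+:3]#[C:8]Cl`, which bears N3, O5 and C8, and partner B is `CSC1=CC(=O)[CH:9]=[CH:2]C1=O`, which bears C2 and C9. On the drawing two bonds form, C8-C9 and O5-C2, while C9-C2 drops to a single bond and C8-N3 drops from a triple to a double bond. A new ring of five atoms closes, made of C8, N3, O5, C2 and C9. The chlorine stays on C8, and the methylthio group stays on the six-membered ring.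

Now back to the forecaster. The forecaster reasoned that the chlorine on C8 would make partner A rather electrophilic. It assumed that the highest occupied orbital of partner A would lead the interaction, and mistakenly placed its largest coefficient on C8, though in a nitrile oxide that lies on the oxygen. The forecaster concluded that C8 should stand closer to C9 than O5 to C2 at the saddle point. The forecaster judged that the step would be clearly downhill, so the transition state should be reached early with both forming bonds long. For the barrier, the forecaster reasoned that the electronic climb would be joined by an entropy penalty for bringing two molecules into one ordered transition state.

With all that written down, we can open the calculation and take one question at a time, starting from the geometry. At the transition state the reacting atoms form a ring of five atoms. The path has a single stage, and its saddle point carries a single imaginary frequency of 353i cm-1.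

For the carbon-carbon contact, the optimised structure has C8-C9 measuring 2.22 Å at the transition state. The forecast of 2.15 Å for C8-C9 came out 0.07 Å too short, which counts as a hit. At the oxygen end, the same structure has O5-C2 measuring 2.37 Å. The forecast of 2.35 Å for O5-C2 came out 0.02 Å too short, which counts as a hit. Once the ring has closed, the path ends with C8-C9 measuring 1.52 Å at the product end of the path and O5-C2 measuring 1.46 Å.

Lengths are one measure of a bond, and the electrons give us another. The bond orders are of Wiberg's kind, in the IAO basis and the charges are IAO charges, at B3LYP-D3(BJ)/def2-SVP. The two new contacts carry a C8-C9 bond order of 0.26 at the transition state and an O5-C2 bond order of 0.19. Among the bonds already present, the saddle point has a C8-N3 bond order of 2.04 and a C9-C2 bond order of 1.57, along with an O5-N3 bond order of 1.43. Now look at the progress of the new contacts: C8-C9 has covered 27% of the way to its product bond order, and O5-C2 has covered 20% of the way to its product bond order. On average the two forming bonds stand at 24% of their change in bond order, with a synchronicity of 0.86 at the transition state. The blind forecast that the transition state would be early holds: the saddle point is early.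

Charge crosses between the partners as well: partner A has given up 0.05 e of charge at the transition state, and partner B has taken up 0.05 e of charge at the transition state.

Next comes the energy, which has stayed out of our story so far. Unless something else is named, barriers are counted from the separated molecules and given in free energy (low modes after Grimme, 1 atm), in the gas phase, at ωB97M-V/def2-TZVP//B3LYP-D3(BJ)/def2-SVP. For the two partners at the saddle point, the electronic distortion energy of partner A at B3LYP-D3(BJ)/def2-SVP in the gas phase, 13.1 kcal/mol, is larger than that of partner B, 3.2 kcal/mol. For their contact, the calculation has an electronic interaction energy of -15.3 kcal/mol between the two distorted partners at the transition state at B3LYP-D3(BJ)/def2-SVP in the gas phase. Across the whole step, the two sides are separated by a reaction energy that comes to -33.6 kcal/mol in free energy (low modes after Grimme, 1 atm) between the separate, relaxed molecules of the two sides at ωB97M-V/def2-TZVP//B3LYP-D3(BJ)/def2-SVP in the gas phase. And so to your first question, the climb: with the saddle point and the minima on both sides kept as optimised at B3LYP-D3(BJ)/def2-SVP, the barrier in free energy (low modes after Grimme, 1 atm) above the separated molecules in the gas phase comes to 15.3 kcal/mol at B3LYP-D3(BJ)/def2-SVP, 18.0 kcal/mol at B3LYP-D3(BJ)/def2-TZVP, 15.6 kcal/mol at PBE0-D3(BJ)/def2-SVP, 18.0 kcal/mol at PBE0-D3(BJ)/def2-TZVP and 20.3 kcal/mol at ωB97M-V/def2-TZVP. The blind forecast of 22.0 kcal/mol for the barrier in free energy (low modes after Grimme, 1 atm) above the separated molecules at ωB97M-V/def2-TZVP//B3LYP-D3(BJ)/def2-SVP in the gas phase came out 1.7 kcal/mol too high, which counts as a hit.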